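`C=CC[N+:4](=[CH2:1])[O-:8].COC[C:2]#[C:5]C`

What happens to this reaction when the allyl group on N4 is swapped for a phenyl group?

Let us go through it patiently, starting from the structures. In `C=CC[N+:4](=[CH2:1])[O-:8].COC[C:2]#[C:5]C>>C=CC[N:4]1[CH2:1][C:5](C)=[C:2](COC)[O:8]1` two bonds have to be made, C1-C5 and O8-C2. The double bond C1-N4 drops to a single bond, and the triple bond C5-C2 drops to a double bond. Nothing drawn breaks outright: the product holds a ring of five atoms, N4, C1, C5, C2 and O8.

That is the allyl member. The phenyl member is `c1ccc([N+:4](=[CH2:1])[O-:8])cc1.COC[C:2]#[C:5]C>>COC[C:2]1=[C:5](C)[CH2:1][N:4](c2ccccc2)[O:8]1`, with the same partner `CC#CCOC`. Only the group on N4 differs. N4 itself makes neither new bond, but it is bonded directly to C1 and to O8, and each of those atoms takes one of the new bonds. The varied group therefore stands one atom away from each new bond.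

Two things are open. How high is the barrier in each member? And what does each transition state look like, bond by bond?

One convention comes before any energy: energies are given in electronic energy at ωB97M-V/def2-TZVP//B3LYP-D3(BJ)/def2-SVP in the gas phase and a barrier is counted from the separated molecules, unless something else is named. Now the barrier itself. Going from the phenyl member to the allyl member raises the barrier in electronic energy above the separated molecules at ωB97M-V/def2-TZVP//B3LYP-D3(BJ)/def2-SVP in the gas phase by 2.1 kcal/mol, from 10.4 kcal/mol to 12.5 kcal/mol.

Next come the transition states, with one more convention: charges are IAO charges and bond orders are Wiberg bond orders in the IAO basis, at B3LYP-D3(BJ)/def2-SVP. The transition state is early in both members. The group stands on N4. The bond to ask about is C1-C5, at the carbon bonded to N4, and then O8-C2, at the oxygen bonded to N4. How far has each come in the two members, what charges sit on C1, O8, C5 and C2, and how evenly do the bonds change? The two members are about the same in the mean share of their change in bond order that the two forming bonds have made, the charge on C1, the charge on O8, the charge on C5, the charge on C2 and the synchronicity, all at the transition state.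

Where does each step end? The reaction energy in electronic energy between the separate, relaxed molecules of the two sides at ωB97M-V/def2-TZVP//B3LYP-D3(BJ)/def2-SVP in the gas phase for the allyl member, -50.5 kcal/mol, is higher than that for the phenyl member, -52.6 kcal/mol.

Last, set a second pair of barriers beside the first. The barrier in electronic energy above the separated molecules at B3LYP-D3(BJ)/def2-SVP in the gas phase for the phenyl member, 5.2 kcal/mol, is lower than that for the allyl member, 7.7 kcal/mol.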